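The forecaster could see the structures on both sides and the bonds that change, and it had no number from the calculation. The step as drawn is `COc1ccccc1N1CCN(C/C(=C\c2ccccc2)C(=O)[NH:9][CH2:1])CC1.N#C[CH:7]=[CH2:5]>>COc1ccccc1N1CCN(C/C(=C\c2ccccc2)C(=O)[NH:9][CH2:1][CH2:5][CH:7]C#N)CC1`. The drawing shows an addition of a carbon radical to an alkene that bears an acceptor group. OrbMol v2, a neural network potential, gave the numbers.

In the substrate, C1 is a methylene carbon with an unpaired electron, bonded to the amide nitrogen N9. The amide carbonyl stands on an alkene carbon, and the far carbon of that alkene carries a phenyl ring. A methylene links the same alkene to one nitrogen of a piperazine ring, and the other nitrogen bears a methoxyphenyl ring. In the acrylonitrile, C5 is the terminal carbon and C7 carries the cyano group. C1-C5 forms, C5-C7 drops to a single bond, and in the product the unpaired electron stands on C7.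

The forecaster reasoned that the lone pair on N9 would make C1 a fairly nucleophilic radical. It thought the amide carbonyl would draw part of that pair away. The cyano group should lower the acceptor orbital of the alkene, and charge transfer from the radical should lower the barrier. In the opposite direction, the forecaster argued that C1 would lose some delocalisation into nitrogen on addition. The forecaster assumed the cyano group would stabilise the spin on C7. The piperazine, anisole and cinnamoyl parts should have little direct electronic effect. Those parts might help bind the acrylonitrile, and that binding should add somewhat to the barrier. For the geometry, the forecaster reasoned that an exothermic addition matched in polarity should have an early transition state. It expected the forming bond to be long at that saddle point.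

To put numbers on all this, the measure is electronic energy in the gas phase, the zero the complex of the two partners, save where noted.

The addition of the radical to the acrylonitrile comes with a barrier of 7.2 kcal/mol. Only one starting conformer was followed. The blind forecast of 7.0 kcal/mol for the barrier lies 0.2 kcal/mol under the calculated value and counts as a hit. For the step as a whole the calculation has a reaction energy that comes to -23.4 kcal/mol between the minima at the two ends of the path.

Now the bonds. The two alkene carbons of the acrylonitrile show C5-C7 measuring 1.33 Å at the reactant end of the path, C5-C7 measuring 1.36 Å at the transition state and C5-C7 measuring 1.49 Å at the product end of the path. On the substrate side, the bond between the amide nitrogen and the radical carbon shows N9-C1 measuring 1.36 Å at the reactant end of the path, N9-C1 measuring 1.37 Å at the transition state and N9-C1 measuring 1.45 Å at the product end of the path. The new carbon-carbon bond has C1-C5 measuring 1.53 Å and C1-C5 measuring 2.25 Å at the transition state. The forecast of 2.30 Å for C1-C5 is 0.05 Å longer than the calculated value and counts as a hit. The potential mimics ωB97M-V/def2-TZVPD.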